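In `CCOC(=O)/[C:7]([CH3:8])=[CH:6]/[CH:5]=[O:1]>>CCOC(=O)[C:7](=[CH2:8])/[CH:6]=[CH:5]\[OH:1]`, the bond H8-O1 forms and the bond H8-C8 breaks. H8 starts on the methyl carbon C8 and ends on the carbonyl oxygen O1, and these two atoms are joined through the chain C7, C6 and C5. Along that chain the drawing changes as well: C8-C7 rises to a double bond, C7-C6 drops to a single bond, C6-C5 rises to a double bond and C5-O1 drops to a single bond. The ester group stays on C7.

The step drawn here, read from left to right, is a [1,5] sigmatropic shift of hydrogen from a methyl group, cis to the carbonyl group, to the oxygen of an enone or enal, giving a dienol.

The saddle point of this step and the minima on both sides were optimised at B3LYP-D3(BJ)/def2-SVP, and every other level discussed here is a single point on those geometries. Three questions stand open. How high does the saddle point lie above the reactant? What separates the reactant from the product? And how far do these numbers differ from one level to another on the same geometries?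

Unless something else is named, barriers are counted from the reactant at its lowest located minimum and given in electronic energy, in the gas phase, at B3LYP-D3(BJ)/def2-SVP. For the passage of H8 from C8 to O1, the calculation arrives at a barrier of 28.5 kcal/mol in electronic energy above the reactant at its lowest located minimum at B3LYP-D3(BJ)/def2-SVP in the gas phase. Beside that barrier stands a 2.1 kcal/mol reaction energy in electronic energy between the reactant and the product, each at its lowest located minimum at B3LYP-D3(BJ)/def2-SVP in the gas phase.

Take M06-2X/def2-TZVP next, whose functional and basis set each differ from those of the optimisation. The single points yield a barrier of 30.1 kcal/mol in electronic energy above the reactant at its lowest located minimum at M06-2X/def2-TZVP//B3LYP-D3(BJ)/def2-SVP in the gas phase. For the two minima, the computed figure is a 1.5 kcal/mol reaction energy in electronic energy between the reactant and the product, each at its lowest located minimum at M06-2X/def2-TZVP//B3LYP-D3(BJ)/def2-SVP in the gas phase. In electronic energy in the gas phase, the change from B3LYP-D3(BJ)/def2-SVP to M06-2X/def2-TZVP//B3LYP-D3(BJ)/def2-SVP raises the barrier, counted from the reactant at its lowest located minimum, by 1.6 kcal/mol.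

The remaining single points, again on each of the same geometries, put the saddle point at a barrier of 31.4 kcal/mol in electronic energy above the reactant at its lowest located minimum at ωB97X-D/6-311+G(d,p)//B3LYP-D3(BJ)/def2-SVP in the gas phase. The two minima are then separated by a 4.1 kcal/mol reaction energy in electronic energy between the reactant and the product, each at its lowest located minimum at ωB97X-D/6-311+G(d,p)//B3LYP-D3(BJ)/def2-SVP in the gas phase. In electronic energy in the gas phase, the change from B3LYP-D3(BJ)/def2-SVP to ωB97X-D/6-311+G(d,p)//B3LYP-D3(BJ)/def2-SVP raises the barrier, counted from the reactant at its lowest located minimum, by 2.9 kcal/mol.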